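Look at what sits on the atoms that react. The azide `COC(=O)[N:9]=[N+:2]=[N-:3]` carries a methoxycarbonyl group on N9, and that nitrogen is joined straight to the carbonyl carbon. N2 is the middle nitrogen, with a formal plus charge as drawn, and N3 is the terminal nitrogen, with a formal minus charge and nothing else attached. The alkene `COC[CH:5]=[C:4](C)C` has two different ends. C4 carries two methyl groups and no hydrogen. C5 carries one hydrogen and a methoxymethyl group. The oxygen of that group and the carbonyl carbon of the azide are bystanders in the drawing.

Put the two partners side by side and the step is drawn as `COC(=O)[N:9]=[N+:2]=[N-:3].COC[CH:5]=[C:4](C)C>>COC[C@@H:5]1[N:3]=[N:2][N:9](C(=O)OC)[C:4]1(C)C`.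

As drawn, from left to right, this step is a 1,3-dipolar cycloaddition of an azide to an alkene.

Two bonds form: N9-C4 and N3-C5. Each joins a nitrogen to a carbon. The nitrogen with the methoxycarbonyl group ends up on the carbon with the two methyl groups, and the terminal nitrogen ends up on the carbon with the methoxymethyl group. C4-C5 drops to a single bond, and N9-N2 drops to a single bond. The drawn product `COC[C@@H:5]1[N:3]=[N:2][N:9](C(=O)OC)[C:4]1(C)C` is a five-membered ring. Its atoms run C4, C5, N3, N2, N9 and back to C4, with a double bond between N2 and N3 and a new stereocentre at C5.

That much comes from the drawing, and the rest needs the calculation. For the numbers, what follows is electronic energy at B3LYP-D3(BJ)/def2-SVP in the gas phase, with each barrier counted from the complex of the two partners, wherever nothing else is named. Throughout, the bond orders are of Wiberg's kind, in the IAO basis.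

The atoms to watch on the climb are N9 and C4, and N3 and C5. In the calculation, at 25% of the stretch of the path in which the bonds change, the electronic energy at B3LYP-D3(BJ)/def2-SVP in the gas phase is 18.5 kcal/mol above the complex of the two partners, with N9-C4 at 2.37 Å (bond order 0.14), N3-C5 at 2.34 Å (0.19).

Where does the transition state lie along this stretch? The transition state lies at 38% of the stretch of the path in which the bonds change.

How far have the bond changes come there? Judged by how far the bond changes have come at the transition state, 30% on average (under 40% early, over 60% late), the transition state is early; the per cent of the stretch says where it lies on the way, which is another measure.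

How high is that point? The calculation gives a barrier of 19.6 kcal/mol above the complex of the two partners, in electronic energy at B3LYP-D3(BJ)/def2-SVP in the gas phase. Next to it stands a barrier of 22.6 kcal/mol above the complex of the two partners, in electronic energy at ωB97M-V/def2-TZVP//B3LYP-D3(BJ)/def2-SVP in the gas phase.

The path has a single stage.

Now back to N9 and C4, and to N3 and C5. On the computed path, at 97% of the stretch of the path in which the bonds change, the electronic energy at B3LYP-D3(BJ)/def2-SVP in the gas phase is 9.1 kcal/mol below the complex of the two partners, with N9-C4 at 1.67 Å (bond order 0.82), N3-C5 at 1.51 Å (0.96).

The path goes on beyond the point at 97% of that stretch: the energy there is still 14.2 kcal/mol above the minimum at the product end of the path. The step as a whole comes out at a reaction energy of -23.3 kcal/mol between the minima at the two ends of the path, in electronic energy at B3LYP-D3(BJ)/def2-SVP in the gas phase.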